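A: The forecaster could see the structures and the bonds that change, and it could see no number of the calculation. The step as drawn is `COC[C@@]1(C)C[C@H:9]2[CH:2]=[CH:5][C@@H:1]1[C:6](=O)[O:3]2>>O=[C:6]=[O:3].COC[C@@]1(C)C[CH:9]=[CH:2][CH:5]=[CH:1]1`.

B: What does the drawing give you?

A: The step drawn here, read from left to right, is a retro-Diels-Alder loss of carbon dioxide from the bicyclic adduct of a 2-pyrone and an alkene.

B: Read the skeleton for me.

A: Three bridges join C1 and C9. One runs through C6 and O3, with C6 as the carbonyl carbon. One runs through C2 and C5, which share a double bond. The third is a methylene next to C9 and a quaternary carbon next to C1, and that quaternary carbon bears the methyl and methoxymethyl groups. Two bonds break, C1-C6 and C9-O3. C5-C2 drops to a single bond, C1-C5 and C2-C9 each rise to a double bond, and O3-C6 rises to a double bond in carbon dioxide.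

B: Where did the forecaster place the transition state?

A: The forecaster reasoned that carbon dioxide was an exceptionally stable fragment and that the conjugated diene added to the drive. A product side that far downhill should give an early transition state.

B: Which breaking bond did it stretch further?

A: The forecaster argued that the lactone carbon-oxygen bond was weaker and more polar than the carbon-carbon bond. It reasoned that the developing allylic position at C9 would help that bond to go. C9-O3 should be the longer of the two at the transition state, with C1-C6 a little behind it.

B: And the height of the barrier?

A: The forecaster thought that a thermal extrusion from a bicyclic lactone should need heating and no catalyst, and it inferred its figure for the barrier from that.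

B: Now the calculation. How high is the climb?

A: First the convention: here the level is ωB97M-V/def2-TZVP//B3LYP-D3(BJ)/def2-SVP in the gas phase, energies are told in electronic energy and a barrier is measured from the reactant at its lowest located minimum, save where something else is named. In the calculation, on the geometries optimised at B3LYP-D3(BJ)/def2-SVP, the saddle point's and those of the minima on both sides, the barrier in electronic energy above the reactant at its lowest located minimum in the gas phase comes to 31.4 kcal/mol at B3LYP-D3(BJ)/def2-SVP, 30.8 kcal/mol at B3LYP-D3(BJ)/6-31G(d), 38.8 kcal/mol at M06-2X/def2-TZVP, 35.5 kcal/mol at ωB97X-D/6-311+G(d,p) and 38.3 kcal/mol at ωB97M-V/def2-TZVP. The blind forecast of 28.0 kcal/mol for the barrier in electronic energy above the reactant at its lowest located minimum at ωB97M-V/def2-TZVP//B3LYP-D3(BJ)/def2-SVP in the gas phase proved 10.3 kcal/mol too low.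

B: And the energy between the two sides?

A: The calculation finds a -1.3 kcal/mol reaction energy in electronic energy between the separate, relaxed molecules of the two sides at ωB97M-V/def2-TZVP//B3LYP-D3(BJ)/def2-SVP in the gas phase. At this level, in electronic energy, the product side lies less far downhill than the forecaster expected.

B: Take the carbon-carbon bond at the saddle point.

A: The optimised structures have C1-C6 at 1.53 Å at the reactant end of the path and C1-C6 at 1.77 Å at the transition state. The forecast of 2.12 Å for C1-C6 proved 0.35 Å too long.

B: The carbon-oxygen bond?

A: On the oxygen side, the computed path has C9-O3 at 1.45 Å at the reactant end of the path and C9-O3 at 2.21 Å at the transition state. The forecast of 2.22 Å for C9-O3 proved 0.01 Å too long, which counts as a hit.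

B: What does the saddle point itself look like?

A: It has a single imaginary frequency of 494i cm-1, and the path runs in one stage. C1-C6 makes up 58% of the stretching of the two breaking bonds in the imaginary mode, and C9-O3 makes up 42% of the stretching of the two breaking bonds in the imaginary mode.

B: How far has each bond come by then?

A: A word on the terms: charges are IAO charges and bond orders are Wiberg bond orders in the IAO basis, at B3LYP-D3(BJ)/def2-SVP. The saddle point carries a C1-C6 bond order of 0.60 at the transition state and a C9-O3 bond order of 0.26. Along the chain from C9 to C1, the same structure has a C2-C9 bond order of 1.43, a C5-C2 bond order of 1.45 and a C1-C5 bond order of 1.26. C1-C6 has covered 36% of the way to its product bond order, and C9-O3 has covered 71% of the way to its product bond order. Along the path C9-O3 changes before C1-C6. The two breaking bonds have made 53% of their change in bond order on average at the transition state. The blind forecast that the transition state would be early does not hold: the transition state is central.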